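`F/[CH:4]=[CH:5]/[CH:8]=[CH2:9].CC(C)[CH:7]=[O:6]>>CC(C)[C@@H:7]1[CH2:9][CH:8]=[CH:5][C@H:4](F)[O:6]1`

`F/[CH:4]=[CH:5]/[CH:8]=[CH2:9].C1CC1[CH:7]=[O:6]>>F[C@@H:4]1[CH:5]=[CH:8][CH2:9][C@H:7](C2CC2)[O:6]1`

Taken from left to right as drawn, each of the two reactions is a hetero-Diels-Alder reaction of a diene with a heterodienophile.

The isopropyl member carries an isopropyl group on C7 where the cyclopropyl member carries a cyclopropyl group, and that is the single change between the two drawings. On the left-hand side of each reaction stand two separate molecules: the diene, a chain of C4, C5, C8 and C9 with fluorine on C4, and an aldehyde, whose carbonyl group consists of C7 and O6. On the right-hand side stands one molecule, with a six-membered ring of O6, C4, C5, C8, C9 and C7. The right-hand side has two bonds that the left-hand side lacks: C9-C7 joins the methylene end of the diene to the carbonyl carbon, and C4-O6 joins the fluorine-bearing carbon to the oxygen. The double bonds C9-C8, C5-C4 and C7-O6 are gone, each dropping to a single bond, and C8-C5 rises to a double bond. The changed group sits directly on C7, an atom whose bonds change. On the left it is attached to the carbonyl carbon; on the right it is attached to the ring carbon bonded to C9 and O6.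

Only the level changes; the reaction energies stay electronic and in the gas phase; which member has the lower, that is the more negative, reaction energy is said only for differences above 1.0 kcal/mol; reactants and products keep the structures optimised at B3LYP-D3(BJ)/def2-SVP, at whichever level their energy is computed; one definition serves both members: right-hand side less left-hand side, taken between the separate, relaxed molecules of the two sides.

For the reaction energy at B3LYP-D3(BJ)/def2-SVP the calculation returns -32.9 kcal/mol for the isopropyl member and -30.2 kcal/mol for the cyclopropyl member, so that the isopropyl member lies 2.7 kcal/mol lower.

The reaction energies at ωB97M-V/def2-TZVP are -33.9 kcal/mol (the isopropyl member) and -32.1 kcal/mol (the cyclopropyl member), so that the isopropyl member lies 1.8 kcal/mol lower.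

Run the cyclopropyl member's reaction forwards and the isopropyl member's backwards, on paper: the energy of that exchange is the cyclopropyl member's reaction energy less the isopropyl member's.

The step from B3LYP-D3(BJ)/def2-SVP to ωB97M-V/def2-TZVP changes the reaction energy of the isopropyl member by -1.0 kcal/mol and that of the cyclopropyl member by -1.9 kcal/mol; the difference between the two changes by 0.9 kcal/mol, from +2.7 kcal/mol to +1.8 kcal/mol.

From 1,358 reactions of this class 1,499 pairs were formed and counted: the median sizes are 1.3 kcal/mol for the shift of a reaction energy and 0.5 kcal/mol for the change of a difference; in eight pairs out of ten the change stays at 1.3 kcal/mol or less; of 1,075 pairs with a lower member at B3LYP-D3(BJ)/def2-SVP, that member is still the lower at ωB97M-V/def2-TZVP in 960, the other one in 2, and the call is too close in 113; the pairs counted for the class include this pair.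

If a further pair from the class is to be judged, take the difference at ωB97M-V/def2-TZVP to be its value at B3LYP-D3(BJ)/def2-SVP: within 1.3 kcal/mol of that value eight times out of ten; the lower member stays the lower in 960 of 1,075 pairs that can be ranked; for a single reaction energy the median shift is 1.3 kcal/mol: at least twice a difference's 0.5 kcal/mol; the accuracy of either level is not what these counts test.

For this pair the rule is off by 0.9 kcal/mol, a miss within the 1.3 kcal/mol that covers eight pairs in ten; the isopropyl member stays the lower member, at B3LYP-D3(BJ)/def2-SVP and at ωB97M-V/def2-TZVP.

How often such an estimate holds was counted on some computed cases of the class; for further cases it may hold less often.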